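On seeing `C=C[C:5]1([C:7]#N)[NH:6][CH:1]1N` next to `[H]/[N:6]=[C:5](/C=C)[CH:1](N)[C:7]#N`, the forecaster thought of a three-membered ring that opens while the cyano group moves over to the neighbouring carbon. The drawn structures say this much to anyone. C1, C5 and N6 make up the ring. C1 carries the amino group, and C5 carries the vinyl group and the cyano group, whose carbon is C7. On the way to the product C1-N6 breaks, C5-C7 breaks, C1-C7 forms, and C5-N6 rises to a double bond.

The forecaster reasoned that the amino group on C1 would steady the positive charge that should develop there as the ring bond stretches. It expected that ring bond to give way cheaply and to be the more stretched of the two breaking bonds at the top of the climb. The forecaster pictured the cyano carbon as a bridge between its old and its new carbon, with its old bond stretched to a lesser degree. The opening of the small ring and the help from the amino group should lower the cost, the forecaster argued, but it thought that a cyano shift with separated charges and nothing around to steady them would remain demanding. The forecaster judged that one bond would be far gone while the new one would be partly made, so that the transition state should lie in the middle of the path.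

Now to the calculated geometry, where the reacting atoms form a ring of four atoms. The ring bond starts as C1-N6 measuring 1.45 Å at the reactant end of the path, and the optimised saddle point has C1-N6 measuring 2.28 Å at the transition state. On that distance, the forecast of 2.15 Å for C1-N6 was 0.13 Å too short, which counts as a hit. The old bond of the cyano group begins as C5-C7 measuring 1.45 Å at the reactant end of the path and is found as C5-C7 measuring 1.98 Å at the transition state. The forecast of 1.95 Å for C5-C7 was 0.03 Å too short, which counts as a hit. The new bond appears as C1-C7 measuring 2.44 Å, against C1-C7 measuring 1.49 Å at the product end of the path.

How far has each bond come? A word on the measure: charges are IAO charges and bond orders are Wiberg bond orders in the IAO basis, at B3LYP-D3(BJ)/def2-SVP. By that measure C1-N6 has covered 81% of the way to its product bond order at the transition state, and C5-C7 has covered 58% of the way to its product bond order. For the new bond, C1-C7 has covered 5% of the way to its product bond order. The nitrogen's remaining ring bond stands as C5-N6 with a bond order of 1.43. Over the whole set, on average the three forming and breaking bonds stand at 48% of their change in bond order. As to where the saddle point lies, the blind forecast that the transition state would be central holds: the transition state is central.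

What is left is the height of the climb. For the energies, energies are given in electronic energy at ωB97M-V/def2-TZVP//B3LYP-D3(BJ)/def2-SVP in the gas phase, unless something else is named, and a barrier is counted from the minimum at the reactant end of the path. The step as a whole comes with a reaction energy of -10.4 kcal/mol in electronic energy between the minima at the two ends of the path at ωB97M-V/def2-TZVP//B3LYP-D3(BJ)/def2-SVP in the gas phase. To get there the molecule has to pass a barrier of 57.7 kcal/mol in electronic energy above the minimum at the reactant end of the path at ωB97M-V/def2-TZVP//B3LYP-D3(BJ)/def2-SVP in the gas phase. Here the blind forecast of 40.0 kcal/mol for the barrier in electronic energy above the minimum at the reactant end of the path at ωB97M-V/def2-TZVP//B3LYP-D3(BJ)/def2-SVP in the gas phase was 17.7 kcal/mol too low.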